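In the reaction `C1CC1[C:9](/[CH:5]=[CH:6]\[CH:3]=[CH:10]/[CH:8]=[CH2:2])=[CH2:1]>>C1CC1/[C:9]1=[CH:5]/[CH:6]=[CH:3]\[CH:10]=[CH:8]/[CH2:2][CH2:1]1`, a cyclopropane ring sits on C9, the carbon next to the methylene end C1, and the other methylene end, C2, has the chain carbon C8 as its neighbour. The open chain runs C1, C9, C5, C6, C3, C10, C8, C2, with four double bonds alternating with three single bonds. Joining its two ends forms C2-C1 and gives an eight-membered ring that keeps the cyclopropane ring on C9. One bond forms and none breaks as drawn. In the same step, C2-C8, C10-C3, C6-C5 and C9-C1 each drop to a single bond, while C8-C10, C3-C6 and C5-C9 each rise to a double bond.

For the discussion of this change, the bond orders are of Wiberg's kind, in the IAO basis and the charges are IAO charges, at B3LYP-D3(BJ)/def2-SVP. Several questions stay open at this point. How close are C2 and C1 at the saddle point, and how far has their bond come? How has the rest of the chain responded there? Do the two methylene carbons change their charge on the way? How high is the climb, and where does the step end?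

At the optimised transition state the calculation finds a C2-C1 distance of 2.42 Å at the transition state, against a C2-C1 distance of 1.54 Å at the product end of the path. The new bond shows a bond order of 0.25 for C2-C1 at the transition state, and C2-C1 has covered 21% of the way to its product bond order. The outer double bonds of the chain show a bond order of 1.60 for C2-C8 and a bond order of 1.56 for C9-C1. Its inner double bonds show a bond order of 1.54 for C10-C3 and a bond order of 1.55 for C6-C5. The drawn single bonds show a bond order of 1.30 for C8-C10, a bond order of 1.30 for C3-C6 and a bond order of 1.26 for C5-C9. On the position of this saddle point along the path, this is an early transition state.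

The computed path has a charge of -0.26 e on C2 at the reactant end of the path and a charge of -0.25 e on C2 at the transition state. For the other methylene carbon it has a charge of -0.27 e on C1 at the reactant end of the path and a charge of -0.27 e on C1 at the transition state.

The energies remain. As drawn, from left to right, this step is an 8 pi electrocyclic ring closure of an octatetraene. The barrier is counted from the lowest conformer of the tetraene; the reactant end of the computed path is a coiled form of the chain that lies above that conformer, so a height counted from that end is smaller and is not the barrier of the reaction. For what comes now, unless something else is named, an energy here is a free energy (harmonic, 1 atm) at ωB97X-D/def2-TZVP on geometries from B3LYP-D3(BJ)/def2-SVP in the gas phase and a barrier is counted from the reactant at its lowest located minimum. The calculation gives a barrier that comes to 15.0 kcal/mol in free energy (harmonic, 1 atm) above the reactant at its lowest located minimum at ωB97X-D/def2-TZVP//B3LYP-D3(BJ)/def2-SVP in the gas phase. For the whole step it has a -13.2 kcal/mol reaction energy in free energy (harmonic, 1 atm) between the reactant and the product, each at its lowest located minimum at ωB97X-D/def2-TZVP//B3LYP-D3(BJ)/def2-SVP in the gas phase.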